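Notes on one step, forecast first, calculation second. The forecaster could see the structures, the bonds that change, the level and the medium. It could see no energy, no length and no bond order from the calculation. So everything here starts from the drawing, and the whole step as drawn is `Br[c:5]1o[cH:7][cH:4][cH:8]1.c1coc(C[CH:1]=[O:9])c1>>Br[C@@:5]12O[C@@H:7]([CH:4]=[CH:8]1)[C@H:1](Cc1ccco1)[O:9]2`.

As drawn, from left to right, this step is a hetero-Diels-Alder reaction of a diene with a heterodienophile.

Partner A is `Br[c:5]1[cH:8][cH:4][cH:7]o1`, which bears C4, C5, C7 and C8, and partner B is `[O:9]=[CH:1]Cc1ccco1`, which bears C1 and O9.

Reading the drawing: in partner A, C5 carries the bromine and sits next to the ring oxygen, and C7 sits on the other side of that oxygen. C8 is bonded to C5, C4 is bonded to C7, and C4 and C8 are bonded to each other, which closes the five-membered ring. In partner B, C1 is the aldehyde carbon and O9 is its oxygen, and C1 also carries the methylene group that links to a second furan ring. Two bonds form, C7-C1 and C5-O9. C4-C8 rises to a double bond, while C7-C4, C8-C5 and C1-O9 each drop to a single bond. C5 ends up with the bromine and two oxygens on it.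

Now the forecast. The forecaster reasoned that closing the new ring would cost partner A the stabilization of its ring, and it judged partner A a poor diene. It thought partner B a poor heterodienophile as well. From these two points it concluded that the barrier should sit above that of an ordinary all-carbon case. The forecaster assumed that the step would be close to thermoneutral or slightly uphill, and it concluded that the transition state should be central. On the geometry, the forecaster pictured partner A as the nucleophile and partner B as the electrophile, with the attack of C7 on C1 as the main bonding event. It mistook O9 for the weaker nucleophilic end of partner B, though the oxygen is the more nucleophilic end of a carbonyl group. It argued further that C5 would have to give up the largest share of the ring's stabilization. One would then expect a C5-O9 distance clearly longer than the C7-C1 distance at the transition state.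

Now the calculation, starting with a convention to keep in mind: what follows is electronic energy at ωB97M-V/def2-TZVP on geometries from B3LYP-D3(BJ)/def2-SVP in the gas phase, with each barrier counted from the separated molecules, wherever nothing else is named.

How high is the climb? A first figure is a barrier of 21.1 kcal/mol at B3LYP-D3(BJ)/def2-SVP in the gas phase, in electronic energy, above the separated molecules. The figure to carry forward is a barrier of 22.8 kcal/mol at ωB97M-V/def2-TZVP//B3LYP-D3(BJ)/def2-SVP in the gas phase, in electronic energy, above the separated molecules. The blind forecast of 27.0 kcal/mol for the barrier in electronic energy above the separated molecules at ωB97M-V/def2-TZVP//B3LYP-D3(BJ)/def2-SVP in the gas phase was 4.2 kcal/mol too high.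

Comparing the two ends of the step, the calculation has a reaction energy of -3.1 kcal/mol at ωB97M-V/def2-TZVP//B3LYP-D3(BJ)/def2-SVP in the gas phase, in electronic energy, between the separate, relaxed molecules of the two sides.

Next, the geometry. The reacting atoms form a ring of six at an exo transition state. The optimised structure has C7-C1 measuring 1.83 Å at the transition state, to be read beside C7-C1 measuring 1.57 Å at the product end of the path. The blind forecast of 2.05 Å for C7-C1 at the transition state was 0.22 Å too long.

The carbon-oxygen bond gets the same treatment, with C5-O9 measuring 2.05 Å and, for comparison, C5-O9 measuring 1.43 Å at the product end of the path. The blind forecast of 2.30 Å for C5-O9 at the transition state was 0.25 Å too long.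

What does reaching that geometry cost each partner? Partner A comes with an electronic distortion energy of partner A of 28.9 kcal/mol at B3LYP-D3(BJ)/def2-SVP in the gas phase. Partner B comes with an electronic distortion energy of partner B of 22.7 kcal/mol at B3LYP-D3(BJ)/def2-SVP in the gas phase. The remaining term to note is an electronic interaction energy of -30.4 kcal/mol between the two distorted partners at the transition state at B3LYP-D3(BJ)/def2-SVP in the gas phase.

Then the electrons, where one more convention applies: the charges are IAO charges and the bond orders are of Wiberg's kind, in the IAO basis, at B3LYP-D3(BJ)/def2-SVP. Between the partners, partner A has given up 0.30 e of charge at the transition state, and partner B has taken up 0.30 e of charge at the transition state. Atom by atom, C5 goes from a charge of 0.08 e on C5 at the reactant end of the path to a charge of 0.21 e on C5 at the transition state. C1 goes from a charge of 0.28 e on C1 at the reactant end of the path to a charge of 0.14 e on C1 at the transition state. O9 goes from a charge of -0.37 e on O9 at the reactant end of the path to a charge of -0.50 e on O9 at the transition state.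

How far have the bonds come? The two new bonds show C7-C1 with a bond order of 0.62 and C5-O9 with a bond order of 0.33. The ring bonds of partner A show C4-C8 with a bond order of 1.63, C7-C4 with a bond order of 1.17 and C8-C5 with a bond order of 1.22. The old carbonyl link appears as C1-O9 with a bond order of 1.34. C7-C1 has covered 66% of the way to its product bond order, and C5-O9 has covered 36% of the way to its product bond order. At the transition state, C7-C1 is further along than C5-O9. On average the two forming bonds stand at 51% of their change in bond order at the transition state, and the calculation sets beside this a synchronicity of 0.71 at the transition state. The path has a single stage.

On where the saddle point sits along the path: the blind forecast that the transition state would be central holds: the transition state is central.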